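`FC(F)(F)[c:3]1[n:6][n:8][n:9](C2OCCO2)[n:5]1`

Both reactants are tetrazoles with a trifluoromethyl group on C3, and they differ in one group only, the one on N9. That group is 1,3-dioxolan-2-yl in `FC(F)(F)c1nnn(C2OCCO2)n1` and 3-(trifluoromethyl)phenyl in `FC(F)(F)c1cccc(-n2nnc(C(F)(F)F)n2)c1`. Written with labels on the reacting atoms, the step of the 1,3-dioxolan-2-yl member is `FC(F)(F)[c:3]1[n:6][n:8][n:9](C2OCCO2)[n:5]1>>FC(F)(F)[C:3]#[N+:5][N-:9]C1OCCO1.[N:6]#[N:8]`. Two bonds break in each member, C3-N6 and N9-N8, and N6 and N8 leave as dinitrogen. The remaining chain of C3, N5 and N9 is drawn with a formal positive charge on N5 and a formal negative charge on N9. The change in structure therefore sits directly on a reacting atom, one that loses its bond to N8.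

The forecaster reasoned that N9 would build up lone-pair density and negative charge at the transition state. It reasoned that a group able to accept that density should lower the barrier. The forecaster expected the 3-(trifluoromethyl)phenyl group to delocalize that charge through its ring and to stabilize it inductively. It thought that the 1,3-dioxolan-2-yl group could not conjugate with N9 and would give only a weak inductive pull. The forecaster expected the 3-(trifluoromethyl)phenyl member to have the lower barrier, and it guessed a figure for the gap between the two members.

Barriers are counted from the minimum at the reactant end of the path; unless something else is named they are given in electronic energy, in the gas phase, at ωB97M-V/def2-TZVP//B3LYP-D3(BJ)/def2-SVP. The blind forecast that the 3-(trifluoromethyl)phenyl member would have the lower barrier holds: the barrier in electronic energy above the minimum at the reactant end of the path at ωB97M-V/def2-TZVP//B3LYP-D3(BJ)/def2-SVP in the gas phase for the 1,3-dioxolan-2-yl member, 49.9 kcal/mol, is higher than that for the 3-(trifluoromethyl)phenyl member, 47.5 kcal/mol. On the size of the gap, the blind forecast of 3.0 kcal/mol for the gap by which the 3-(trifluoromethyl)phenyl member would lie below the other, both barriers taken in electronic energy above the minimum at the reactant end of the path at ωB97M-V/def2-TZVP//B3LYP-D3(BJ)/def2-SVP in the gas phase, came out 0.6 kcal/mol too large, which counts as a hit. In the calculation, the barrier in electronic energy above the minimum at the reactant end of the path at ωB97M-V/def2-TZVP//B3LYP-D3(BJ)/def2-SVP in the gas phase of the 1,3-dioxolan-2-yl member lies 2.4 kcal/mol above that of the 3-(trifluoromethyl)phenyl member.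

Now the two transition states. The varied group stands on N9. The question it raises concerns N9-N8, the breaking bond at that atom, and then C3-N6, the breaking bond at the other end of the departing dinitrogen. For these two bonds, bond orders are Wiberg bond orders in the IAO basis, at B3LYP-D3(BJ)/def2-SVP. How far has each bond come at the transition state of each member? The two members are about the same in the mean share of their change in bond order that the two breaking bonds have made, the share of its change in bond order that C3-N6 has made, the share of its change in bond order that N9-N8 has made and the synchronicity, all at the transition state. Along the path, the transition state is late in both members.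

At the far end of the step, the reaction energy in electronic energy between the minima at the two ends of the path at ωB97M-V/def2-TZVP//B3LYP-D3(BJ)/def2-SVP in the gas phase for the 1,3-dioxolan-2-yl member, 22.0 kcal/mol, is higher than that for the 3-(trifluoromethyl)phenyl member, 20.7 kcal/mol.

The barriers can also be read with the method that produced the geometries. That method comes to a barrier of 42.7 kcal/mol in electronic energy above the minimum at the reactant end of the path at B3LYP-D3(BJ)/def2-SVP in the gas phase for the 1,3-dioxolan-2-yl member. Beside it stands a barrier of 39.2 kcal/mol in electronic energy above the minimum at the reactant end of the path at B3LYP-D3(BJ)/def2-SVP in the gas phase for the 3-(trifluoromethyl)phenyl member.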